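The bonds that have to be made and broken stand in the labelled reaction `C[C:6](F)=[C:1]=O.C1C[CH:2]=[CH:5]O1>>C[C@:6]1(F)[C:1](=O)[C@@H:2]2CCO[C@H:5]12`: C6-C5 and C1-C2 form, and no bond breaks outright. As drawn, from left to right, this step is a [2+2] cycloaddition of a ketene with an alkene to a cyclobutanone. C6-C1 drops to a single bond, and C2-C5 drops to a single bond. The ketene `C[C:6](F)=[C:1]=O` has C1 as its carbonyl carbon, which carries a double bond to C6 and a double bond to oxygen and bears no hydrogen. C6 bears a methyl group and a fluorine atom, again with no hydrogen. The alkene `C1C[CH:2]=[CH:5]O1` is a five-membered ring of four carbons and one oxygen, with the double bond between C2 and C5. C5 bears one hydrogen and is bonded to the ring oxygen. C2 bears one hydrogen and is bonded to a ring methylene group, and a second methylene group links that one to the oxygen. Of the two ketene carbons, C6 with its methyl and fluorine is joined to C5, the alkene carbon on the ring oxygen, and C1 is joined to C2, the alkene carbon on the ring methylene. The product `C[C@:6]1(F)[C:1](=O)[C@@H:2]2CCO[C@H:5]12` contains a new four-membered ring of C6, C1, C2 and C5, fused to the original five-membered ring along C2-C5. In it C1 is a ketone carbon bearing the oxygen, C6 bears methyl and fluorine, C2 and C5 each keep their hydrogen and C5 its ring oxygen, and the drawing assigns a configuration at C6, C2 and C5. Both barriers are electronic energies in the gas phase, counted from the complex of the two partners, on geometries from B3LYP-D3(BJ)/def2-SVP. The two molecules first bind to a complex that lies 7.2 kcal/mol below them at B3LYP-D3(BJ)/def2-SVP; the saddle point lies above that complex and 5.7 kcal/mol below the separated molecules: hence the barriers here count from the complex. Keep basis-set superposition in mind: with a double-zeta basis, partners that sit close use each other's basis functions, so the complex and the saddle point both come out a few kcal/mol too low relative to the separated molecules. 1.5 kcal/mol at B3LYP-D3(BJ)/def2-SVP, 3.4 kcal/mol at ωB97M-V/def2-TZVP: this step's barrier moves by +1.9 kcal/mol between the two. The 94 steps of its class computed alike show +3.8 kcal/mol in the median for that change, eight of ten between +2.8 kcal/mol and +5.1 kcal/mol: this step lies under the lower end of that span. Add the class's median to a barrier at B3LYP-D3(BJ)/def2-SVP: in eight of ten or more of these steps the sum lay within 1.3 kcal/mol of the barrier at ωB97M-V/def2-TZVP; on a next step of the class allow for as much. For this step the sum did not come within the allowance: 5.3 kcal/mol, 1.9 kcal/mol from its barrier at ωB97M-V/def2-TZVP; with nothing added the two barriers lie 1.9 kcal/mol apart; this step is itself among the 94 steps counted.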